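I start with the structures and nothing else. The anion is `[F-:3]`, a bare fluoride, F3. Its partner is `C[C@@H:2]([CH3:1])[Cl:7]`. C2 carries the chlorine Cl7, one hydrogen and two methyl groups. C1 is one of those methyl carbons, and H1 is one of its hydrogens. I see two places where F3 can arrive: the carbon C2 itself, or the hydrogen H1 next door.

I write the fork down. The anti elimination is `[F-:3].C[C@@H:2]([CH3:1])[Cl:7]>>[FH:3].C[CH:2]=[CH2:1].[Cl-:7]`. There F3-H1 forms, H1-C1 breaks and C2-Cl7 breaks. C1-C2 rises to a double bond. The products are `F`, `C=CC` and `[Cl-]`. The substitution at a secondary carbon is `[F-:3].C[CH:2](C)[Cl:7]>>C[CH:2](C)[F:3].[Cl-:7]`. There F3-C2 forms and C2-Cl7 breaks. The products are `CC(C)F` and chloride again.

Both paths share one event, the departure of Cl7 from C2. They differ in what F3 takes hold of. My questions: How far has each bond come at each saddle point? How much charge does F3 still hold there? How high is each barrier? Which path has the lower one, and does the answer depend on the method?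

I need a yardstick for bonds and charges; the bond orders are of Wiberg's kind, in the IAO basis and the charges are IAO charges, at B3LYP-D3(BJ)/ma-def2-SVP (with p functions on hydrogen).

I take the anti elimination. Three bonds are drawn as made or broken here. How far along are they? In the optimised saddle point the three forming and breaking bonds have made 46% of their change in bond order on average at the transition state of the anti elimination path, and the transition state of the anti elimination path is central. Which bond has moved furthest? I ask about the chlorine: C2-Cl7 is further along than H1-C1 at the transition state of the anti elimination path. Against the new bond to fluorine, at the transition state of the anti elimination path, F3-H1 is less advanced than C2-Cl7. I note the charges at the two ends: the structure shows a charge of -0.77 e on F3 at the transition state of the anti elimination path and a charge of -0.74 e on Cl7.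

Now the substitution at a secondary carbon. Two bonds, one carbon. Here the two forming and breaking bonds have made 39% of their change in bond order on average at the transition state of the substitution at a secondary carbon path, and the transition state of the substitution at a secondary carbon path is early. Between the two bonds, C2-Cl7 is further along than F3-C2 at the transition state of the substitution at a secondary carbon path. The chlorine end carries a charge of -0.71 e on Cl7 at the transition state of the substitution at a secondary carbon path.

Do the bonds of each path move evenly? Computed side by side, the synchronicity at the transition state of the substitution at a secondary carbon path, 0.55, is smaller than that at the transition state of the anti elimination path, 0.82.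

Now the energies. I fix the convention: barriers are counted from the separated molecules; the geometries were optimised in that medium too; unless something else is named they are given in electronic energy, in a conductor-like polarizable continuum model of acetonitrile, at ωB97M-V/def2-TZVP//B3LYP-D3(BJ)/ma-def2-SVP (with p functions on hydrogen).

The common zero is fluoride plus the chloride, apart. From there, going from the anti elimination path to the substitution at a secondary carbon path lowers the barrier in electronic energy above the separated molecules at ωB97M-V/def2-TZVP//B3LYP-D3(BJ)/ma-def2-SVP (with p functions on hydrogen) in a conductor-like polarizable continuum model of acetonitrile by 1.7 kcal/mol, from 13.9 kcal/mol to 12.2 kcal/mol. The verdict that goes with this gap: the substitution at a secondary carbon path is favoured over the anti elimination path, of the paths computed. I must be careful here. Only a third of the levels tried name the same winner, and this verdict belongs to ωB97M-V/def2-TZVP. I check the level of the geometries itself, where the barrier in electronic energy above the separated molecules at B3LYP-D3(BJ)/ma-def2-SVP (with p functions on hydrogen) in a conductor-like polarizable continuum model of acetonitrile on the anti elimination path, 12.2 kcal/mol, and that on the substitution at a secondary carbon path, 12.9 kcal/mol, are about the same.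

What about the product sides? For the two sets of products, the reaction energy in electronic energy between the separate, relaxed molecules of the two sides at ωB97M-V/def2-TZVP//B3LYP-D3(BJ)/ma-def2-SVP (with p functions on hydrogen) in a conductor-like polarizable continuum model of acetonitrile on the substitution at a secondary carbon path, -26.4 kcal/mol, is lower than that on the anti elimination path, -8.2 kcal/mol.

One thing is left, the fluorine itself. On one path it approaches a hydrogen, on the other a carbon. How much of its charge has it kept in each saddle point? By the computed populations, the charge on F3 at the transition state of the anti elimination path, -0.77 e, is more positive than that at the transition state of the substitution at a secondary carbon path, -0.84 e. Does the charge on F3 go along with the barrier in this pair?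

In this pair the lower barrier in electronic energy above the separated molecules at ωB97M-V/def2-TZVP//B3LYP-D3(BJ)/ma-def2-SVP (with p functions on hydrogen) in a conductor-like polarizable continuum model of acetonitrile goes with the more negative charge on F3 at the transition state.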